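A: For the bonds to be made and broken, start from `COC[C:7]#[N+:1][CH-:6]/[CH:8]=[CH:5]/C>>COC[C:7]1=[N:1][CH:6]=[CH:8][C@H:5]1C`. C7-C5 forms, and the drawing has no bond that breaks.

B: What else differs between the two drawings?

A: C7-N1 drops from a triple to a double bond, C8-C5 drops to a single bond and C6-C8 rises to a double bond. The reactant carries a formal positive charge on N1 and a formal negative charge on C6; the product carries neither. The product as drawn has a five-membered ring with one nitrogen in it.

B: Which groups stand on the reacting atoms?

A: C7 carries a methoxymethyl group, and C5 carries a methyl group and one hydrogen. C6 and C8 each carry one hydrogen.

As drawn, from left to right, this step is a 1,5-electrocyclisation of a C-vinyl nitrile ylide.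

B: How far apart are C7 and C5 at the saddle point, and what separates them once the ring is closed?

A: The optimised structures have C7-C5 measuring 2.41 Å at the transition state, and then C7-C5 measuring 1.52 Å at the product end of the path.

B: How far has the new bond come?

A: Charges are IAO charges and bond orders are Wiberg bond orders in the IAO basis, at B3LYP-D3(BJ)/def2-SVP. The saddle point has a C7-C5 bond order of 0.31 at the transition state; C7-C5 has made 25% of its change in bond order.

B: And the bonds along the chain?

A: The same structure has a C8-C5 bond order of 1.55, a C6-C8 bond order of 1.34 and a C6-N1 bond order of 1.40.

B: Where does that place the saddle point between the two ends?

A: The transition state is early.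

B: Does either end of the forming bond change its charge on the way there?

A: For C7 the calculation has a charge of -0.07 e on C7 at the reactant end of the path and a charge of 0.01 e on C7 at the transition state. For the other end it has a charge of -0.13 e on C5 at the reactant end of the path and a charge of -0.14 e on C5 at the transition state.

B: Is there any pause on the way to the ring?

A: The path has a single stage.

B: How high is the climb?

A: The level is ωB97X-D/def2-TZVP//B3LYP-D3(BJ)/def2-SVP in the gas phase, the energies are given in electronic energy with zero-point energy and a barrier is counted from the reactant at its lowest located minimum, unless something else is named. The calculation arrives at a 12.4 kcal/mol barrier in electronic energy with zero-point energy above the reactant at its lowest located minimum at ωB97X-D/def2-TZVP//B3LYP-D3(BJ)/def2-SVP in the gas phase.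

B: What does a continuum of acetonitrile do to that?

A: At B3LYP-D3(BJ)/def2-SVP, in electronic energy, the SMD (solvation model based on density) continuum model of acetonitrile in place of the gas phase moves the barrier, counted from the reactant at its lowest located minimum, by 0.4 kcal/mol: the two values count as about the same.

B: And where does the step end?

A: The ring closure comes out with a reaction energy that comes to -42.2 kcal/mol in electronic energy with zero-point energy between the reactant and the product, each at its lowest located minimum at ωB97X-D/def2-TZVP//B3LYP-D3(BJ)/def2-SVP in the gas phase.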